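In the step `CC[N:8]=[N+:4]=[N-:7].COC(=O)C[C:3]#[C:1]C>>CC[n:8]1[n:4][n:7][c:1](C)[c:3]1CC(=O)OC`, which bonds are new on the product side, which are gone, and what stands at the reacting atoms?

As drawn, from left to right, this step is a 1,3-dipolar cycloaddition of an azide to an alkyne.

N8-C3 and N7-C1 have to be made, and these two new bonds join the two molecules. On the reactant side a triple bond joins C3 and C1, and on the product side these two carbons are ring atoms. The azide chain is drawn with two double bonds, N8-N4 and N4-N7, and its three nitrogens are ring atoms on the product side as well. On the left stands ethyl azide: N8 carries the ethyl group, N4 in the middle of the chain carries a formal positive charge, and the terminal N7 carries a formal negative charge. Beside it stands an alkyne that is also a methyl ester: C3 carries a methylene group, which leads on to the ester carbonyl, and C1 carries a methyl group. Neither alkyne carbon bears a hydrogen. On the right stands one molecule without formal charges, a triazole with a ring of five atoms, three nitrogens and two carbons. The drawing pairs the ethyl-bearing nitrogen with the carbon that bears the methylene group, and the terminal nitrogen with the carbon that bears the methyl group.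

Each reaction energy is taken between the separate, relaxed molecules of the two sides; the geometries come from B3LYP-D3(BJ)/def2-SVP and stay the same at both levels; the energies are electronic, in the gas phase.

This step's reaction energy is -70.9 kcal/mol at M06-2X/def2-TZVP and -75.5 kcal/mol at ωB97M-V/def2-TZVP: the reaction energy shifts by -4.6 kcal/mol.

For this class (427 counted steps), shifts run from -4.5 kcal/mol to -3.1 kcal/mol in eight cases of ten, with a median of -3.5 kcal/mol; this step, one of those counted, lies under that span.

As to a further step of the class, take 3.5 kcal/mol off the value at M06-2X/def2-TZVP, and the result estimates its reaction energy at ωB97M-V/def2-TZVP, give or take 1.0 kcal/mol, as far as that span reaches from the median; the margin is on the shift between the two levels alone, not on how accurate either level is.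

This step by the rule: -70.9 kcal/mol less 3.5 kcal/mol comes to -74.4 kcal/mol; at ωB97M-V/def2-TZVP the calculation gives -75.5 kcal/mol; 1.1 kcal/mol apart, outside the margin.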